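Question: for the addition of ethane `C[CH3:4]` to the isocyanate `CC(C)C[N:1]=[C:8]=O`, giving the amide `CCC(=O)NCC(C)C`, how high is the barrier, and what does the transition state look like?

The forecaster's first thought was that the isocyanate would have to insert into a plain alkane bond to hydrogen in one transition state. The forecaster pictured the four reacting atoms closing a small ring, in which the hydrogen would move between two centres. The forecaster reasoned that the groups around these atoms would help only slightly. The methyl group on C4 was thought to give weak support to whatever character would develop at that carbon. The isobutyl group on N1 was expected to make the nitrogen a marginally better taker of hydrogen, and the oxygen on C8 was expected to keep that carbon open to attack. The forecaster judged the bond of ethane to hydrogen to be strong and unpolarised, so that its breaking would cost much energy before the new bonds could repay it. The forecaster argued that the tight four-atom arrangement would add to the cost, and it reasoned that the barrier should therefore be very high. The forecaster thought that the hydrogen would have to be largely handed over before the new carbon-carbon bond could gain strength. The forecaster concluded that the transition state should be central, with one bond to hydrogen stretched and the other partly made.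

Now the structures themselves, as drawn in `CC(C)C[N:1]=[C:8]=O.C[CH3:4]>>CC(C)C[NH:1][C:8](=O)[CH2:4]C`. In the reactants H4 is bonded to C4 of ethane, and N1 is doubly bonded to C8. In the product C4-C8 is a new bond, N1-H4 is a new bond, and C4-H4 is lost. The atoms C4, H4, N1 and C8 make up the ring of four atoms at the saddle point.

For the geometry of that ring the calculation gives C4-C8 at 2.00 Å and N1-H4 at 1.31 Å and C4-H4 at 1.39 Å at the transition state. A word on terms: by bond order is meant the Wiberg bond order in the IAO basis, by charge the IAO charge, at B3LYP-D3(BJ)/def2-SVP on the data set's geometries. On the two bonds that form: C4-C8 has made 42% of its change in bond order at the transition state, and N1-H4 has made 43% of its change in bond order. On the bond that breaks: C4-H4 has made 67% of its change in bond order. For the whole set, on average the three forming and breaking bonds stand at 51% of their change in bond order. The bond between nitrogen and the isocyanate carbon shows a bond order of 1.51 for N1-C8. The charges in the ring come out as C4 with a charge of -0.45 e and H4 with a charge of 0.30 e, beside N1 with a charge of -0.41 e and C8 with a charge of 0.48 e.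

The question of height needs a convention: energies are given in electronic energy at B3LYP-D3/TZVP in the gas phase, unless something else is named, and a barrier is counted from the separate reactants, each as the data set optimised it on its own. Bond orders and charges are ours, at B3LYP-D3(BJ)/def2-SVP on the geometries of the RGD1 data set; the energies are that set's own, at B3LYP-D3/TZVP; the set assigned the saddle point to this reaction with a trained classifier, and it reports no path followed from it at a DFT level. For the forward direction the calculation gives a 72.2 kcal/mol barrier in electronic energy at B3LYP-D3/TZVP in the gas phase (above the separate reactants, each as the data set optimised it on its own). Between the two sides it gives a reaction energy of -14.1 kcal/mol in electronic energy at B3LYP-D3/TZVP in the gas phase (between the molecules of the two sides, each as the data set optimised it on its own). For the way back it gives a reverse barrier of 86.3 kcal/mol in electronic energy at B3LYP-D3/TZVP in the gas phase (above the product as the data set optimised it on its own).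

The verdicts, item by item. On the barrier: the blind forecast of 65.0 kcal/mol for the barrier in electronic energy at B3LYP-D3/TZVP in the gas phase (above the separate reactants, each as the data set optimised it on its own) lies 7.2 kcal/mol under the calculated value. On the bond from nitrogen to hydrogen: the blind forecast of 1.30 Å for N1-H4 at the transition state is 0.01 Å shorter than the calculated value and counts as a hit. On the bond from carbon to hydrogen: the forecast of 1.45 Å for C4-H4 is 0.06 Å longer than the calculated value and counts as a hit. On the position of the transition state: the blind forecast that the transition state would be central holds: the saddle point is central.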